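`c1cc([C+]([CH:3]=[CH2:5])[CH:7]=[CH2:1])co1>>c1cc(C2=[CH:7][CH2:1][CH2:5][CH+:3]2)co1`

`CC(C)[C+]([CH:3]=[CH2:5])[CH:7]=[CH2:1]>>CC(C)C1=[CH:7][CH2:1][CH2:5][CH+:3]1`

The two reactions shown share their class: either one, taken from left to right as drawn, is a 4 pi electrocyclic ring closure of a pentadienyl cation.

What stays the same in the 3-furyl member and the isopropyl member is the open chain of five carbons on the left-hand side: two vinyl arms on one central carbon, with the positive charge drawn on that central carbon. The right-hand side of each is a five-membered carbon ring with one double bond. The bond changes are the same in both members. C1-C5 is the new bond, joining the two chain ends. C5-C3 drops to a single bond, and C7-C1 drops to a single bond. The central carbon, unlabelled in the drawing, has a new double bond to C7 on the right-hand side, and its link to C3 is single there. The positive charge is drawn on C3. The one group that differs is the substituent on the central carbon: a 3-furyl ring in the 3-furyl member, an isopropyl group in the isopropyl member. On the left-hand side it stands on the central carbon, bonded directly to C3 and C7, and the chain ends C5 and C1 lie one atom beyond those. On the right-hand side that carbon is a ring atom, still bonded to C3 and C7, and C1-C5 is the ring bond opposite it.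

Neither the level nor the medium changes: each number is a reaction energy at B3LYP-D3(BJ)/def2-SVP in the gas phase; the structures of reactants and products were optimised once, at B3LYP-D3(BJ)/def2-SVP, and their harmonic frequencies come from that level too; two reaction energies within 1.0 kcal/mol of each other are too close to call; otherwise the more negative one is named as the lower; either member's reaction energy is a difference between the reactant and the product, each at its lowest located minimum: right-hand side less left-hand side; free energy is meant at 298.15 K, with each molecule as an ideal gas at 1 atm.

For the reaction energy in electronic energy the calculation returns -7.4 kcal/mol for the 3-furyl member and -18.1 kcal/mol for the isopropyl member, so that the isopropyl member lies 10.7 kcal/mol lower.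

The 3-furyl member's reaction energy in free energy amounts to -6.9 kcal/mol, the isopropyl member's to -16.3 kcal/mol: the isopropyl member is lower in reaction energy by 9.4 kcal/mol.

The difference, the isopropyl member's reaction energy less the 3-furyl member's, is what a formal exchange would cost or give: the isopropyl member's reaction forwards together with the 3-furyl member's backwards.

The step from electronic energy to free energy changes the reaction energy of the 3-furyl member by +0.5 kcal/mol and that of the isopropyl member by +1.8 kcal/mol; that takes the difference from -10.7 kcal/mol to -9.4 kcal/mol: a change of 1.3 kcal/mol.

Within the class (46 counted pairs from 33 reactions), signs aside, the median is 1.1 kcal/mol for a reaction energy's shift and 0.5 kcal/mol for a difference's change, and 1.1 kcal/mol bounds the change in eight pairs out of ten; of 44 pairs with a lower member in electronic energy, that member is still the lower in free energy in 43, the other one in none, and the call is too close in 1; the pairs counted for the class include this pair.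

Given a further pair from this class, take the difference as it stands in electronic energy and use that value in free energy: eight pairs out of ten stay within 1.1 kcal/mol; in 43 of the 44 ranked pairs the lower member stays the same; single reaction energies are shifted at least twice as much, 1.1 kcal/mol against 0.5 kcal/mol in the median; the accuracy of the harmonic treatment is not what these counts test.

Held against that rule, this pair's difference changes by 1.3 kcal/mol, outside the rule's 1.1 kcal/mol; the ranking is the same both times: the isopropyl member lies lower in electronic energy and in free energy.

How often such an estimate holds was counted on some computed cases of the class; for further cases it may hold less often.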